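`CNc1nnc(-c2sc(SC)c3c2CCC[C:2]3=[O:5])s1.[IrH+:1]<-1<-2<-3<-45(<-[NH2:4]CC[N:3]5S(=O)(=O)c5ccc(cc5)C)<-[c]5([c]1(C)[c]2([c-]3(C)[c]54C)C)C`

The organic partner is a ketone: carbonyl carbon C2, bonded to O5, sits in a six-membered ring fused to a thiophene, and that thiophene carries a methylthio group and a methylamino-thiadiazole ring. Here is the step, with the ketone and the iridium complex on the left: `CNc1nnc(-c2sc(SC)c3c2CCC[C:2]3=[O:5])s1.[IrH+:1]<-1<-2<-3<-45(<-[NH2:4]CC[N:3]5S(=O)(=O)c5ccc(cc5)C)<-[c]5([c]1(C)[c]2([c-]3(C)[c]54C)C)C>>CNc1nnc(-c2sc(SC)c3c2CCC[C@H:2]3[OH:5])s1.[Ir+:1]<-1<-2<-3<-45(<-[c]6([c-]1([c]4(C)[c]3(C)[c]62C)C)C)[NH:4]CC[N:3]5S(=O)(=O)c1ccc(C)cc1`.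

What happens here is the reduction of a carbonyl group by an iridium hydride and the amine bound beside it. As the drawing has it, C2-H1 and O5-H4 form, and Ir1-H1 and N4-H4 break. Behind the energies and structures stands OrbMol v2, a neural network potential. The ligands on Ir1 at the start include pentamethylcyclopentadienyl and a tosylated ethylenediamine. Reading the metal's side of the drawing, Ir1 carries H1, N4 carries H4, and N3 carries the sulfonyl group. The charges drawn on the metal and on its ring cancel, and the complex is neutral. At the start and at the end the two drawn molecules lie together as one complex.

The forecaster was given the structures, the type of step, the method and a remark on the start, and no number. The forecaster took H1 as strongly donating, with the methylated ring pushing electron density onto iridium and N3 only a modest donor, and it had the acidic H4 on N4 hydrogen-bonding to O5, giving a bound, pre-organised start. It pictured a concerted but uneven transfer, H1 going to C2 first while H4 stayed mostly on N4 and shifted toward O5 late or just after the saddle point, with dispersion attraction between the aromatic ring on C2 and the methylated ring persisting there. It judged C2 a poor electrophile, the sulfur-rich fused ring donating into the carbonyl, and added some strain from the ring tether as C2 pyramidalised, which put the barrier a little above that of a simple aryl ketone. It called the step uphill, with carbonyl conjugation lost and an unsaturated amido metal centre formed, and let a strong hydrogen bond from the new hydroxyl group to N4 win back part of that cost. An uphill step, it reasoned, meant a somewhat late saddle point, with the hydride still well short of C2 and Ir1-H1 drawn out modestly from its resting length.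

Now the calculation. OrbMol v2 aims to copy ωB97M-V/def2-TZVPD; a small network taught at that level on like steps corrected its electronic energies. The electronic energies include no zero-point energy, while a hydrogen moves in this step. Values are gas-phase electronic energy, counted from the starting minimum. This step has a barrier that comes to 22.5 kcal/mol. One arrangement and conformer of the partners was followed, and a lower one may exist. The guess for the barrier, 11.0 kcal/mol, proved 11.5 kcal/mol too low. The second minimum sits 9.3 kcal/mol above the first. The forecast of 5.0 kcal/mol for the end minus the start ended up 4.3 kcal/mol too low.

On to the geometry. At the transition state the hydride lies nearer to carbon than to the metal but still bridges both, and the proton is on the move. C2-H1 is 1.23 Å at the transition state and 1.10 Å in the product form. On C2-H1 at the saddle the forecaster named 1.50 Å, which is 0.27 Å too long. Ir1-H1 is 1.59 Å in the reactant form and 1.91 Å at the saddle point. The guess for Ir1-H1 in the transition structure, 1.74 Å, lay 0.17 Å too short.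

Then the proton's track. N4-H4 moves from 1.02 Å in the reactant form to 1.18 Å in the transition state. O5-H4 is 0.97 Å in the product form. No length is given for O5-H4 at the transition state, where the method is less sure. The angle N4-H4-O5 measures 164° in the transition state.

Also worth writing down: O5-C2 measures 1.33 Å at the saddle point, against 1.22 Å in the reactant form and 1.41 Å in the product form. Ir1-N4 is 2.10 Å at the saddle point, against 2.16 Å in the reactant form and 1.94 Å in the product form, and Ir1-N3 passes from 2.13 Å through 2.09 Å at the transition state to 2.05 Å. The aromatic ring on C2 faces the ring ligand of Ir1, and the opposite arrangement was not computed. Just this step of the cycle was computed.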